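`C[CH:6]=[O:3].C/[CH:4]=[CH:8]/N`

Look at the ring of four atoms in which everything changes: C6, O3, C4 and C8. You get it by laying the aldehyde `C[CH:6]=[O:3]` against the alkene `C/[CH:4]=[CH:8]/N`, and the whole step is `C[CH:6]=[O:3].C/[CH:4]=[CH:8]/N>>C[CH:6]1[O:3][CH:4](C)[CH:8]1N`.

What has to happen between the two drawings? Two bonds are new in the product: C6-C8 forms, and O3-C4 forms. The carbonyl bond C6-O3 drops to a single bond, and the alkene bond C8-C4 drops to a single bond too. The product `CC1OC(C)C1N` is a four-membered ring with one oxygen in it.

Now look at what sits on the reacting atoms. C6 carries a methyl group and a hydrogen. C4 carries a methyl group. C8 carries the amino group. O3 has nothing besides C6. So you have two questions to put to the saddle point. How close have the two pairs of atoms come? And how is the charge spread over the four ring atoms?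

Distances to begin with. The calculation gives 1.89 Å for C6-C8 and 2.12 Å for O3-C4 at the transition state. To go beyond lengths you need a convention: by bond order is meant the Wiberg bond order in the IAO basis, by charge the IAO charge, at B3LYP-D3(BJ)/def2-SVP on the data set's geometries. How far has each new bond come? By that count, C6-C8 stands at 54% of its change in bond order at the transition state, and O3-C4 stands at 33% of its change in bond order. What is left of the two double bonds? The calculation finds C8-C4 with a bond order of 1.22 and C6-O3 with a bond order of 1.26.

And the charges? On the aldehyde's two atoms the calculation puts -0.61 e on O3 and 0.24 e on C6. On the alkene's two atoms it puts -0.14 e on C8 and 0.14 e on C4.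

Which side does this saddle point look like? In the calculation, the transition state is central.

Only now do you ask about heights, and for that you need to know how the energies are counted: the level is B3LYP-D3/TZVP in the gas phase and the energies are given in electronic energy, unless something else is named; a barrier is counted from the separate reactants, each as the data set optimised it on its own. The energies are the RGD1 data set's own, at B3LYP-D3/TZVP; the set assigned the saddle point to this reaction with a trained classifier and reports no path followed from it at a DFT level; bond orders and charges are ours, at B3LYP-D3(BJ)/def2-SVP on the data set's geometries.

How high is the climb? The calculation gives a 57.4 kcal/mol barrier in electronic energy at B3LYP-D3/TZVP in the gas phase (above the separate reactants, each as the data set optimised it on its own). How do the two sides compare? It gives a reaction energy of -0.8 kcal/mol in electronic energy at B3LYP-D3/TZVP in the gas phase (between the molecules of the two sides, each as the data set optimised it on its own). And what does the way back cost, when the ring opens again into aldehyde and alkene? For that the calculation gives a 58.2 kcal/mol reverse barrier in electronic energy at B3LYP-D3/TZVP in the gas phase (above the product as the data set optimised it on its own).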